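On seeing the two structures, the forecaster thought of a cycloaddition in which the aldehyde's carbon-oxygen double bond should add across the ends of the four-carbon chain. What can be read off the drawing is this. The hydrocarbon `[CH2:9]=[CH:5]/[CH:7]=[CH:8]/C1CC1` has a conjugated chain running C9, C5, C7, C8, with a cyclopropyl ring on C8 and nothing but hydrogens on C9. The aldehyde `C=C[CH:3]=[O:2]` has C3 doubly bonded to O2 and carries a vinyl group on C3. In the product `C=C[C@@H:3]1[CH2:9][CH:5]=[CH:7][C@H:8](C2CC2)[O:2]1` a six-membered ring holds one oxygen. C9-C3 forms and C8-O2 forms. C5-C7 rises to a double bond, while C9-C5, C7-C8 and C3-O2 drop to single bonds, and the vinyl and cyclopropyl groups come through unchanged.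

The forecaster reasoned that the cyclopropyl group on C8 should push electron density along the chain, so that C9 would be the more nucleophilic end. It thought that C3 would be the electrophilic atom of the aldehyde, and that O2 should be slow to bond. From this the forecaster expected a short contact between C9 and C3 at the saddle point and a clearly longer one between C8 and O2. On the barrier, the forecaster argued that the vinyl group should help the aldehyde accept electrons somewhat, but that an aldehyde with no acid to assist it would still be a sluggish partner for a plain hydrocarbon. The forecaster judged that giving up a strong double bond to oxygen should keep the energy release moderate. With a moderate release, it reasoned that the saddle point should sit midway between the two sides, and its guess was central.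

Now to the calculation, geometry before energy. For naming, partner A is `[CH2:9]=[CH:5]/[CH:7]=[CH:8]/C1CC1`, which bears C5, C7, C8 and C9, and partner B is `C=C[CH:3]=[O:2]`, which bears O2 and C3. The reacting atoms form a ring of six atoms at the saddle point, in the endo arrangement, and along the path the bonds change in one stage. The optimised saddle point has C9-C3 measuring 1.99 Å at the transition state. The forecast of 2.05 Å for C9-C3 is 0.06 Å longer than the calculated value and counts as a hit. At the other end of the chain, the same structure shows C8-O2 measuring 2.05 Å. On the oxygen contact, the forecast of 2.38 Å for C8-O2 is 0.33 Å longer than the calculated value.

How far have the bonds come at that point? A word on definitions: the bond orders are of Wiberg's kind, in the IAO basis and the charges are IAO charges, at B3LYP-D3(BJ)/def2-SVP. By that count, C9-C3 has made 51% of its change in bond order at the transition state, and C8-O2 has made 35% of its change in bond order. Over the pair, the two forming bonds have made 43% of their change in bond order on average. As to where the saddle point lies along the way, the blind forecast that the transition state would be central holds: the saddle point is central.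

Electron flow between the two molecules can be followed as well: partner A has given up 0.26 e of charge at the transition state. The orbital energies point the same way, because the gap from the HOMO of partner B to the LUMO of partner A at B3LYP-D3(BJ)/def2-SVP, 6.3 eV, is larger than the gap from the HOMO of partner A to the LUMO of partner B at B3LYP-D3(BJ)/def2-SVP, 4.0 eV.

That leaves the height of the climb. The convention is needed here: unless something else is named, an energy here is an electronic energy at ωB97M-V/def2-TZVP on geometries from B3LYP-D3(BJ)/def2-SVP in the gas phase, and a barrier is counted from the separated molecules. What it costs to bend each molecule into shape is split unevenly, since the electronic distortion energy of partner A at B3LYP-D3(BJ)/def2-SVP in the gas phase, 27.4 kcal/mol, is larger than that of partner B, 15.8 kcal/mol. Set against the attraction between them, the 27.4 kcal/mol of electronic energy to distort partner A, the 15.8 kcal/mol of electronic energy to distort partner B and the electronic interaction energy of -23.4 kcal/mol between them add up to the barrier of 19.8 kcal/mol in electronic energy above the separated molecules at B3LYP-D3(BJ)/def2-SVP in the gas phase. With the energies redone on those geometries, the calculation arrives at a 23.9 kcal/mol barrier in electronic energy above the separated molecules at ωB97M-V/def2-TZVP//B3LYP-D3(BJ)/def2-SVP in the gas phase. The blind forecast of 26.0 kcal/mol for the barrier in electronic energy above the separated molecules at ωB97M-V/def2-TZVP//B3LYP-D3(BJ)/def2-SVP in the gas phase lies 2.1 kcal/mol over the calculated value.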